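A: Start with `[H]/N=[C:4](/C)[C:6](C)(C)[NH:3][CH3:2]`. C6 carries two methyl groups and N3, and C4 next to it carries a methyl group and a doubly bonded nitrogen. N3 bears one hydrogen and the methyl carbon C2.

B: And where does it end?

A: The step as drawn is `[H]/N=[C:4](/C)[C:6](C)(C)[NH:3][CH3:2]>>C[C-:6](C)[NH+:3]=[CH2:2].[H]/N=[CH:4]/C`. On the right stand two molecules: `[CH2:2]=[NH+:3][C-:6](C)C`, with a formal minus on C6 and a formal plus on N3, and `[H]/N=[CH:4]/C`, where C4 keeps its methyl group and its nitrogen and now holds the former H2.

B: Which bonds change as drawn?

A: C4-H2 forms, C6-C4 breaks and C2-H2 breaks. H2 passes from C2 to C4 in the same step that splits the skeleton between C6 and C4.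

B: Where was the saddle point located?

A: The saddle point and the minima on both sides were optimised at B3LYP-D3(BJ)/def2-SVP in gas phase. B3LYP/def2-SVP and M06-2X/def2-TZVP are single points on those structures.

B: Then two questions stay open. What does going to each single point do to the barrier, and how high is the barrier each time?

A: What follows is electronic energy at B3LYP-D3(BJ)/def2-SVP in the gas phase wherever nothing else is named, with each barrier counted from the minimum at the reactant end of the path. Take the single point with the same basis set. In electronic energy in the gas phase, the change from B3LYP-D3(BJ)/def2-SVP to B3LYP/def2-SVP//B3LYP-D3(BJ)/def2-SVP moves the barrier, counted from the minimum at the reactant end of the path, by 0.6 kcal/mol, which counts as about the same.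

B: And the other single point?

A: In electronic energy in the gas phase, the change from B3LYP-D3(BJ)/def2-SVP to M06-2X/def2-TZVP//B3LYP-D3(BJ)/def2-SVP raises the barrier, counted from the minimum at the reactant end of the path, by 8.1 kcal/mol.

B: Now the barriers themselves, beginning where the geometry was found.

A: The calculation gives the step a barrier in electronic energy above the minimum at the reactant end of the path at B3LYP-D3(BJ)/def2-SVP in the gas phase that comes to 64.4 kcal/mol. Next comes the first single point, with a barrier in electronic energy above the minimum at the reactant end of the path at B3LYP/def2-SVP//B3LYP-D3(BJ)/def2-SVP in the gas phase that comes to 65.0 kcal/mol. The other single point returns a barrier in electronic energy above the minimum at the reactant end of the path at M06-2X/def2-TZVP//B3LYP-D3(BJ)/def2-SVP in the gas phase that comes to 72.5 kcal/mol.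

B: What separates the two ends of the path?

A: The computed step carries a reaction energy of 40.8 kcal/mol in electronic energy between the minima at the two ends of the path at B3LYP-D3(BJ)/def2-SVP in the gas phase. The first single point has a reaction energy of 37.9 kcal/mol in electronic energy between the minima at the two ends of the path at B3LYP/def2-SVP//B3LYP-D3(BJ)/def2-SVP in the gas phase. The other single point has a reaction energy of 46.9 kcal/mol in electronic energy between the minima at the two ends of the path at M06-2X/def2-TZVP//B3LYP-D3(BJ)/def2-SVP in the gas phase.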